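Student: I keep seeing several numbers for one saddle point in this step, so which of them is the barrier?

Tutor: Let us begin with the structures, written out as `Fc1cc(F)cc(C[C:5]#[CH:4])c1.C[B:6](Cl)[Cl:3]>>C[B:6](Cl)/[C:5](Cc1cc(F)cc(F)c1)=[CH:4]\[Cl:3]`. C4 is the end of the alkyne and carries one hydrogen. C5, the inner alkyne carbon, carries a methylene group, and that methylene leads to a benzene ring with two fluorines. B6 carries a methyl group and two chlorines, and Cl3 is one of those chlorines. In the product, B6 sits on C5 with its methyl group and the other chlorine, while Cl3 sits on C4 beside its hydrogen.

As drawn, from left to right, this step is a haloboration of an alkyne, boron and the halogen adding to one side over four centres.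

C5-B6 forms as a new bond, C4-Cl3 forms as a new bond, and B6-Cl3 breaks. C5-C4 drops to a double bond.

Three questions stand open. How high is the saddle point? From which starting point is that height counted? What becomes of it when the structures stay and the method for the energy changes?

Before any number, we fix a convention: energies are given in electronic energy at ωB97M-V/def2-TZVP//B3LYP-D3(BJ)/def2-SVP in the gas phase and a barrier is counted from the separated molecules, unless something else is named. On that convention, the calculation gives a barrier of 20.6 kcal/mol at ωB97M-V/def2-TZVP//B3LYP-D3(BJ)/def2-SVP in the gas phase, in electronic energy, above the separated molecules.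

Now turn to the other starting point: the same saddle point carries a barrier of 25.4 kcal/mol at ωB97M-V/def2-TZVP//B3LYP-D3(BJ)/def2-SVP in the gas phase, in electronic energy, above the complex of the two partners.

How far apart do the two zeros lie where the geometries were optimised? On that question, counted from the complex of the two partners the barrier in electronic energy at B3LYP-D3(BJ)/def2-SVP in the gas phase is 6.8 kcal/mol higher than counted from the separated molecules. The depth of the complex is no sharp number here: in a double-zeta basis close partners borrow each other's basis functions, and that lowers both the complex and the transition state by a few kcal/mol against the separated molecules.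

Now leave the structures alone and change only the method for the energy. Keeping the structures of the saddle point and of the minima on both sides as B3LYP-D3(BJ)/def2-SVP gave them, the barrier in electronic energy above the separated molecules in the gas phase is 16.5 kcal/mol at B3LYP-D3(BJ)/def2-SVP, 15.8 kcal/mol at B3LYP-D3(BJ)/6-31G(d), 17.2 kcal/mol at PBE0-D3(BJ)/def2-TZVP and 20.6 kcal/mol at ωB97M-V/def2-TZVP.

Take the shifts one at a time. Going from B3LYP-D3(BJ)/def2-SVP to B3LYP-D3(BJ)/6-31G(d)//B3LYP-D3(BJ)/def2-SVP, in electronic energy in the gas phase, moves the barrier, counted from the separated molecules, by 0.7 kcal/mol: the two values count as about the same. Likewise, going from B3LYP-D3(BJ)/def2-SVP to PBE0-D3(BJ)/def2-TZVP//B3LYP-D3(BJ)/def2-SVP, in electronic energy in the gas phase, moves the barrier, counted from the separated molecules, by 0.7 kcal/mol: the two values count as about the same.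

Where does the step lead, then, once Cl3 stands on C4? The path ends with a -9.6 kcal/mol reaction energy at B3LYP-D3(BJ)/def2-SVP in the gas phase, in electronic energy, between the minima at the two ends of the path. The same path has a -7.9 kcal/mol reaction energy at ωB97M-V/def2-TZVP//B3LYP-D3(BJ)/def2-SVP in the gas phase, in electronic energy, between the minima at the two ends of the path.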